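`C=CC[N+:8](=[CH2:5])[O-:3].CC[C:2](C)=[CH2:1]`

Start with the ring of five reacting atoms, the ring in which the bonds change. Going round it you meet C5, N8, O3, C2 and C1, and then you are back at C5. Three of these atoms come from one molecule and two from the other. Here is the reaction as drawn: `C=CC[N+:8](=[CH2:5])[O-:3].CC[C:2](C)=[CH2:1]>>C=CC[N:8]1[CH2:5][CH2:1][C@:2](C)(CC)[O:3]1`. The step drawn here, read from left to right, is a 1,3-dipolar cycloaddition of a nitrone to an alkene.

Take the left-hand partner, `C=CC[N+:8](=[CH2:5])[O-:3]`. N8 carries a positive formal charge and a double bond to C5. O3 is bonded to N8 and carries the negative formal charge. The remaining substituent on N8 is a three-carbon chain with a terminal double bond, and no label sits on it. Now the right-hand partner, `CC[C:2](C)=[CH2:1]`. Its double bond joins C1, a methylene end, to C2, and C2 also bears a methyl group and an ethyl group.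

Set both beside the product, `C=CC[N:8]1[CH2:5][CH2:1][C@:2](C)(CC)[O:3]1`. C5 is bonded to C1 and O3 to C2, so two bonds form: C5-C1 and O3-C2. C5-N8 drops to a single bond, and C1-C2 drops to a single bond. N8 and O3 are drawn neutral in the product, and C2 carries four different groups there. The path followed here is exo, with the methyl group as the reference group.

You need two conventions for the walk along the path. Energies are given in electronic energy at B3LYP-D3(BJ)/def2-SVP in the gas phase and a barrier is counted from the complex of the two partners, unless something else is named. On the bonds, the charges are IAO charges and the bond orders are of Wiberg's kind, in the IAO basis. The path has a single stage.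

Begin at the reactant end and keep your eye on C5-C1 and O3-C2: the point at 4% of the stretch of the path in which the bonds change has an electronic energy at B3LYP-D3(BJ)/def2-SVP in the gas phase of 6.0 kcal/mol above the complex of the two partners, with 2.75 Å for C5-C1 (bond order 0.06), 2.58 Å for O3-C2 (0.05).

Where does the transition state lie? The transition state lies at 47% of the stretch of the path in which the bonds change.

How high is the barrier? The calculation gives a barrier of 14.2 kcal/mol above the complex of the two partners, in electronic energy at B3LYP-D3(BJ)/def2-SVP in the gas phase. Beside it stands a barrier of 17.4 kcal/mol above the complex of the two partners, in electronic energy at ωB97M-V/def2-TZVP//B3LYP-D3(BJ)/def2-SVP in the gas phase.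

How far have the two forming bonds come at the transition state? Early or late is judged here by the bond orders: on average the two forming bonds have come 36% of their way at the transition state (early under 40%, late over 60%), which makes it early; the place on the way, in per cent of the stretch, is a second measure.

Now read C5-C1 and O3-C2 at that transition state: the point at 47% of the stretch of the path in which the bonds change has an electronic energy at B3LYP-D3(BJ)/def2-SVP in the gas phase of 14.2 kcal/mol above the complex of the two partners, with 2.18 Å for C5-C1 (bond order 0.39), 2.20 Å for O3-C2 (0.29).

From the point at 47% of that stretch the energy has 39.5 kcal/mol yet to fall to the minimum at the product end of the path. In the calculation, the step has a reaction energy of -25.3 kcal/mol between the minima at the two ends of the path, in electronic energy at B3LYP-D3(BJ)/def2-SVP in the gas phase.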